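`C=CC[N+:3](=[CH2:5])[O-:2].C[C:7](C=O)=[CH2:9]`

You have to make the bonds C5-C9 and O2-C7 in this reaction: `C=CC[N+:3](=[CH2:5])[O-:2].C[C:7](C=O)=[CH2:9]>>C=CC[N:3]1[CH2:5][CH2:9][C@@:7](C)(C=O)[O:2]1`. As drawn, from left to right, this step is a 1,3-dipolar cycloaddition of a nitrone to an alkene. What is the nitrone here? It has a methylene carbon, C5, double-bonded to N3; N3 carries the formal positive charge, and O2, the oxygen on N3, carries the formal negative one. N3 also bears an allyl group. And the alkene? Its double bond joins the methylene carbon C9 to C7, and C7 bears a methyl group and a formyl group. What gives way as the new bonds close? C5-N3 drops to a single bond, and C9-C7 drops to a single bond. Both formal charges are gone from the product, where you count a ring of five atoms: N3, C5, C9, C7 and O2. What does C7 hold there? Four different neighbours: O2, C9, the methyl group and the formyl group. At the saddle point the reacting atoms form a ring of five atoms; this is the exo case, with the formyl group as reference group, and the carbonyl group on C7 is s-cis. The structures are the gas-phase ones throughout, and a solvent model is laid on them in single-point calculations; each barrier stands above the separated molecules; one level serves throughout, B3LYP-D3(BJ)/def2-SVP, and the energies are electronic. This step has a barrier of 3.3 kcal/mol in the gas phase and one of 5.6 kcal/mol in a conductor-like polarizable continuum model of acetonitrile, a shift of +2.3 kcal/mol with the change of medium. With 489 steps of this class counted, the median shift of the barrier is +3.0 kcal/mol; eight of ten lie between +1.6 kcal/mol and +4.4 kcal/mol; this step is one of the counted; it lies within that span. As for a further step of this class, its barrier in the gas phase plus 3.0 kcal/mol stands for the one in the conductor-like model of acetonitrile, in most cases within 1.4 kcal/mol (so far does the span reach from its median); the margin takes up the spread of the shift: how near a continuum model comes to a real solvent is another matter. This step's barrier by the rule is 3.3 kcal/mol plus 3.0 kcal/mol, which is 6.3 kcal/mol, and the calculation in the conductor-like model of acetonitrile has 5.6 kcal/mol, and that leaves 0.7 kcal/mol, inside the margin; had nothing been added, 2.3 kcal/mol would lie between the two.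

How often such an estimate holds was counted on some computed cases of the class; for further cases it may hold less often.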